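`COC(=O)[N-:6]/[N+:9](C)=[N:5]/C.N#CC[CH:4]=[CH2:2]>>COC(=O)[N:6]1[N:9](C)[N:5](C)[CH2:2][C@@H:4]1CC#N`

`C/[N:5]=[N+:9](\C)[N-:6]C(=O)C(F)(F)F.N#CC[CH:4]=[CH2:2]>>C[N:5]1[N:9](C)[N:6](C(=O)C(F)(F)F)[C@H:4](CC#N)[CH2:2]1`

The pair shown is made of two reactions of a single class: each time, from left to right as drawn, a 1,3-dipolar cycloaddition of an azimine to an alkene.

One group is changed between the two reactions: the methoxycarbonyl member has a methoxycarbonyl group on N6, and the trifluoroacetyl member has a trifluoroacetyl group on that nitrogen. The left-hand side of each reaction holds two separate molecules. One is the azimine, a chain of three nitrogens, N5, N9 and N6, with a methyl group on N5 and another on N9; N5-N9 is drawn as a double bond, N9 carries a formal positive charge and N6 a formal negative charge. The other is the alkene, in which the terminal methylene carbon C2 is doubly bonded to C4, and C4 bears a cyanomethyl group. The right-hand side of each reaction holds one molecule, with no formal charges. It has two new bonds, N5-C2 and N6-C4, which close a five-membered ring of N6, N9, N5, C2 and C4. N5-N9 drops to a single bond, and C2-C4 drops to a single bond. No connection between two atoms of the left-hand side is gone. On each side the changed group is attached through its carbonyl carbon directly to N6, an atom whose bonds change. That carbonyl carbon also bears a methoxy group in the methoxycarbonyl member and a trifluoromethyl group in the trifluoroacetyl member, and these lie two bonds away from N6.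

The same structures, optimised at B3LYP-D3(BJ)/def2-SVP, are used for both kinds of energy, and the harmonic frequencies come from that level; one definition serves both members: right-hand side less left-hand side, taken between the separate, relaxed molecules of the two sides; the four reaction energies are computed at B3LYP-D3(BJ)/def2-SVP for the gas phase; lower means further towards the negative; at 1.0 kcal/mol or less apart, two reaction energies are too close to call; each free energy is that of ideal gases at 1 atm and 298.15 K; both reactions join two molecules into one; the entropy lost with the free motion of two molecules enters only the free energy, with a plus sign. Taken in electronic energy, the reaction energy is -47.9 kcal/mol in the methoxycarbonyl member's case and -47.3 kcal/mol in the trifluoroacetyl member's: too close to call, the difference being 0.6 kcal/mol. The reaction energies in free energy are -29.8 kcal/mol (the methoxycarbonyl member) and -27.5 kcal/mol (the trifluoroacetyl member), so that the methoxycarbonyl member lies 2.3 kcal/mol lower. The trifluoroacetyl member's reaction energy less the methoxycarbonyl member's equals the energy of an exchange on paper, in which the trifluoroacetyl member's reaction runs forwards and the methoxycarbonyl member's backwards. On going from electronic energy to free energy the reaction energy of the methoxycarbonyl member shifts by +18.1 kcal/mol, the one of the trifluoroacetyl member by +19.8 kcal/mol; the difference was +0.6 kcal/mol and becomes +2.3 kcal/mol: a change of 1.7 kcal/mol. For 289 counted pairs from 214 reactions of the class, a reaction energy shifts by 19.2 kcal/mol in the median, a difference by 0.6 kcal/mol (sizes only); eight in ten differences change by 1.0 kcal/mol at most; a lower member can be named in electronic energy in 224 pairs: in free energy the same member is lower in 208, the other in none, and the call is too close in 16; the pairs counted for the class include this pair. For a pair of the class that was not counted, carry the difference in electronic energy over unchanged; eight times out of ten the difference in free energy lies within 1.0 kcal/mol of that; the ranking is kept in 208 of 224 ranked pairs; for a single reaction energy the median shift is 19.2 kcal/mol: at least twice a difference's 0.6 kcal/mol; whether the harmonic treatment is right in itself, these counts do not say. This pair's own difference changes by 1.7 kcal/mol between the two settings, outside the rule's 1.0 kcal/mol; no ranking can be given in electronic energy; in free energy the methoxycarbonyl member is the lower.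

How often such an estimate holds was counted on some computed cases of the class; for further cases it may hold less often.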